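`Cl[C:1]1=[C:10](Cl)[C:8](=[O:7])[C:3](=[O:2])[O:5]1>>[O+:2]#[C-:3].Cl[C:1](=[O:5])[C:10](Cl)=[C:8]=[O:7]`

`CC(C)[C:1]1=[C:10](Cl)[C:8](=[O:7])[C:3](=[O:2])[O:5]1>>CC(C)[C:1]([C:10](Cl)=[C:8]=[O:7])=[O:5].[C-:3]#[O+:2]`

The pair shown is made of two reactions of a single class: from left to right as drawn, a loss of carbon monoxide from a furan-2,3-dione to an alpha-oxoketene each time.

One group is changed between the two drawings: the chloro member has a chlorine on C1, and the isopropyl member has an isopropyl group on that same carbon. On the left of each arrow stands one five-membered ring with one ring oxygen, two neighbouring carbonyl groups and one ring double bond. On the right stand two molecules: carbon monoxide and an open-chain molecule in which a ketene unit is bonded to a carbonyl group. The bond changes read the same way for both members. O5-C3 breaks and C3-C8 breaks, which opens the ring and leaves C3 and O2 as the carbon monoxide. C3-O2 rises to a triple bond. O5-C1 rises to a double bond, C8-C10 rises to a double bond, and C10-C1 drops to a single bond. The changed group stands on C1 on both sides, directly on an atom whose bonds change: a ring carbon on the left, the carbonyl carbon on the right. Its neighbour O5 is one end of the O5-C3 bond that breaks, and C3-C8 lies further off, with C10 between it and C1.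

Which member has the lower, that is the more negative, reaction energy is said only for differences above 1.0 kcal/mol; in the solvent model no structure is relaxed again: reactants and products stand as optimised in the gas phase; what is compared throughout is the electronic reaction energy at B3LYP-D3(BJ)/def2-SVP; either member's reaction energy is a difference between the separate, relaxed molecules of the two sides: right-hand side less left-hand side. The chloro member's reaction energy in the gas phase amounts to 11.8 kcal/mol, the isopropyl member's to 25.3 kcal/mol; the difference comes to 13.5 kcal/mol, and the lower value belongs to the chloro member. The reaction energies in a conductor-like polarizable continuum model of acetonitrile are 13.3 kcal/mol (the chloro member) and 27.6 kcal/mol (the isopropyl member): the chloro member is lower in reaction energy by 14.3 kcal/mol. Subtracting the chloro member's reaction energy from the isopropyl member's gives the energy of a formal exchange: the isopropyl member's reaction forwards, the chloro member's backwards. As the medium changes, the chloro member's reaction energy shifts by +1.5 kcal/mol, the isopropyl member's by +2.3 kcal/mol; the difference between the two changes by 0.8 kcal/mol, from +13.5 kcal/mol to +14.3 kcal/mol. Within the class (341 counted pairs from 235 reactions), the median sizes are 1.7 kcal/mol for the shift of a reaction energy and 0.4 kcal/mol for the change of a difference; in eight pairs out of ten the change stays at 1.0 kcal/mol or less; for the 196 pairs that can be ranked in the gas phase, the ranking in the conductor-like model of acetonitrile is the same in 185, reversed in 1 and too close to call in 10; this pair is part of that count. Given a further pair from this class, the difference in the gas phase serves as the estimate in the conductor-like model of acetonitrile, to within 1.0 kcal/mol eight times out of ten; the ranking is kept in 185 of 196 ranked pairs; the 0.4 kcal/mol of a difference compares with 1.7 kcal/mol for a reaction energy on its own: at least double; the 1.0 kcal/mol reflects how the differences scatter, not how accurate the continuum model is. This pair: a change of 0.8 kcal/mol in the difference, within the 1.0 kcal/mol that covers eight pairs in ten; and the chloro member keeps the lower reaction energy from the gas phase to the conductor-like model of acetonitrile.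

How often such an estimate holds was counted on some computed cases of the class; for further cases it may hold less often.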